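`CC(=O)[CH:4]=[N+:7]=[N-:1].C[C:6](C)=[CH:9]C1CC1`

The ring in which the bonds change has five atoms, C4, N7, N1, C6 and C9, and it is drawn in the step `CC(=O)[CH:4]=[N+:7]=[N-:1].C[C:6](C)=[CH:9]C1CC1>>CC(=O)[C@H:4]1[N:7]=[N:1][C:6](C)(C)[C@@H:9]1C1CC1`. The step drawn here, read from left to right, is a 1,3-dipolar cycloaddition of a diazo compound to an alkene. C4 is the carbon of the diazo compound and carries a carbonyl group and a hydrogen; C6 carries two methyl groups; C9 carries a hydrogen and the cyclopropyl ring. Two bonds form, C4-C9 and N1-C6. In the drawing, C4-N7 drops to a single bond and C9-C6 drops to a single bond. The transition state is s-trans: the oxygen of the carbonyl group on C4 stands on the side of its bond to C4 away from the double bond C4-N7. How high is the barrier of this step? From which starting point is it counted, and what does the level of theory do to the number when the structures stay fixed?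

Unless something else is named, barriers are counted from the separated molecules and given in electronic energy, in the gas phase, at ωB97M-V/def2-TZVP//B3LYP-D3(BJ)/def2-SVP. The calculation gives the step a barrier that comes to 20.3 kcal/mol above the separated molecules, in electronic energy at ωB97M-V/def2-TZVP//B3LYP-D3(BJ)/def2-SVP in the gas phase. The two partners also form a complex on the way to the saddle point, and that minimum is a starting point of its own. From it, the same saddle point has a barrier that comes to 26.0 kcal/mol above the complex of the two partners, in electronic energy at ωB97M-V/def2-TZVP//B3LYP-D3(BJ)/def2-SVP in the gas phase. How far apart do the two zeros lie at the level of the geometries? Counted from the complex of the two partners the barrier in electronic energy at B3LYP-D3(BJ)/def2-SVP in the gas phase is 7.9 kcal/mol higher than counted from the separated molecules. One caution: in a basis of this size each partner borrows the other's basis functions once the two are close, which lowers the complex and the transition state by a few kcal/mol against the separated molecules (basis-set superposition).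

The remaining question concerns the level of theory, with the energy recomputed on unchanged structures. Level after level on the same structures (the saddle point and the minima on both sides, from B3LYP-D3(BJ)/def2-SVP), the barrier in electronic energy above the separated molecules in the gas phase reads 15.6 kcal/mol at B3LYP-D3(BJ)/def2-SVP, 19.2 kcal/mol at M06-2X/6-311+G(d,p), 22.8 kcal/mol at M06-2X/def2-TZVP and 20.3 kcal/mol at ωB97M-V/def2-TZVP. Two of these entries also stand against the level of the geometries. With B3LYP-D3(BJ)/def2-SVP as the reference, M06-2X/6-311+G(d,p)//B3LYP-D3(BJ)/def2-SVP gives a barrier, counted from the separated molecules, that is 3.6 kcal/mol higher, in electronic energy in the gas phase. In the same comparison, with B3LYP-D3(BJ)/def2-SVP as the reference, M06-2X/def2-TZVP//B3LYP-D3(BJ)/def2-SVP gives a barrier, counted from the separated molecules, that is 7.2 kcal/mol higher, in electronic energy in the gas phase.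

Where does the step lead? The path ends at the ring `CC(=O)[C@H:4]1[N:7]=[N:1][C:6](C)(C)[C@@H:9]1C1CC1`, in which C4-C9 and N1-C6 are new bonds. The step has a -19.8 kcal/mol reaction energy between the minima at the two ends of the path, in electronic energy at B3LYP-D3(BJ)/def2-SVP in the gas phase. It also has a -28.9 kcal/mol reaction energy between the minima at the two ends of the path, in electronic energy at ωB97M-V/def2-TZVP//B3LYP-D3(BJ)/def2-SVP in the gas phase.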